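In the sulfine `C/[C:1](CC#N)=[S+:6]\[O-:5]`, C1 carries a methyl group and a cyanomethyl group, whose cyano group stands one carbon away from C1 and takes no part in the bonds that change. C1 bears no hydrogen. It is doubly bonded to S6; S6 carries a formal positive charge and is bonded to O5, and O5 carries a formal negative charge. The atoms C1, S6 and O5 thus form a chain of three, and its two ends are the atoms that take on a new partner. In the alkyne `FC(F)(F)[C:2]#[C:4]C(F)(F)F`, C2 and C4 are joined by a triple bond and each carries a trifluoromethyl group. The two ends of this molecule are alike as drawn, so the labels C2 and C4 simply record which end meets which end of the chain.

The drawn product `C[C@@:1]1(CC#N)[S:6][O:5][C:4](C(F)(F)F)=[C:2]1C(F)(F)F` holds a five-membered ring, in the sequence C1, S6, O5, C4, C2. S6 is bonded in the ring to C1 and O5, and O5 to S6 and C4. C1 now has four different neighbours, namely the methyl group, the cyanomethyl group, S6 and C2, and the drawing gives it a defined configuration. The trifluoromethyl groups stand on the neighbouring ring atoms C2 and C4, and no formal charge remains. Reading the two sides against each other, two bonds form: C1-C2 and O5-C4. C1-S6, double as drawn in the sulfine, is single in the ring, and C2-C4, triple as drawn in the alkyne, is a double bond in the ring.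

The step drawn here, read from left to right, is a 1,3-dipolar cycloaddition of a sulfine (a thiocarbonyl oxide) to an alkyne.

What the structures leave open can be put as questions. Where along the path does the transition state lie? How high does it stand above the complex of the two partners? And do C1-C2 and O5-C4 change together or one after the other?

What follows is electronic energy at B3LYP-D3(BJ)/def2-SVP in the gas phase wherever nothing else is named, with each barrier counted from the complex of the two partners. Bond orders are Wiberg bond orders in the IAO basis.

The atoms to watch on the path are the pairs C1 with C2 and O5 with C4. 24% into the stretch of the path in which the bonds change, the electronic energy at B3LYP-D3(BJ)/def2-SVP in the gas phase stands at 13.9 kcal/mol above the complex of the two partners; C1-C2 is 2.58 Å long (bond order 0.12), O5-C4 is 2.18 Å long (0.19).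

The saddle point is the next place to look. The transition state comes at 38% of the stretch of the path in which the bonds change, and judged by how far the bond changes have come, the transition state is early. The height of that saddle point comes next. The calculation gives a 16.0 kcal/mol barrier in electronic energy above the complex of the two partners at B3LYP-D3(BJ)/def2-SVP in the gas phase. Beside it stands a 22.4 kcal/mol barrier in electronic energy above the complex of the two partners at ωB97M-V/def2-TZVP//B3LYP-D3(BJ)/def2-SVP in the gas phase.

The remaining question concerns the two new bonds. Along the path the bonds change in one stage. C1-C2 reaches half of its change at 52% of the stretch of the path in which the bonds change, and O5-C4 reaches half of its change at 49% of that stretch.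

Beyond the saddle point, the same two pairs of atoms are the ones to read again. 75% into the stretch of the path in which the bonds change, the electronic energy at B3LYP-D3(BJ)/def2-SVP in the gas phase stands at 16.0 kcal/mol below the complex of the two partners; C1-C2 is 1.91 Å long (bond order 0.82), O5-C4 is 1.42 Å long (1.00).

At 75% of that stretch the path is not yet at its end: the energy there lies 41.6 kcal/mol above the minimum at the product end of the path. The calculation gives a reaction energy of -57.6 kcal/mol in electronic energy between the minima at the two ends of the path at B3LYP-D3(BJ)/def2-SVP in the gas phase. Oxidised sulfur needs a larger basis than def2-SVP. This step's reaction energy is better taken from ωB97M-V/def2-TZVP, which on the same geometries gives -49.8 kcal/mol.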